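`[CH:2]#[N+:6][CH2-:4].N#CC[CH:7]=[CH2:9]>>N#CC[C@@H:7]1[CH2:4][N:6]=[CH:2][CH2:9]1`

`[CH:2]#[N+:6][CH2-:4].C=CC[CH:7]=[CH2:9]>>C=CC[C@@H:7]1[CH2:4][N:6]=[CH:2][CH2:9]1`

One class holds both reactions shown: taken from left to right as drawn, either one is a 1,3-dipolar cycloaddition of a nitrile ylide to an alkene.

Same in the cyanomethyl member and the allyl member: the left-hand side holds the nitrile ylide, with C2 at its triple-bonded end and C4 as its charged methylene end, and a terminal alkene, with C7 carrying the substituent and C9 as the unsubstituted methylene end. The right-hand side is one neutral molecule, a five-membered ring with one carbon-nitrogen double bond. Two bonds are new there: C2-C9 forms and C4-C7 forms. The C9-C7 double bond drops to a single bond, and the triple bond of the ylide stands as a double bond in the ring. The formal charges are gone. The one changed group is on C7: a cyanomethyl group in the cyanomethyl member, an allyl group in the allyl member. On both sides it sits directly on an atom whose bonds change: an alkene carbon on the left, a ring carbon on the right.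

Both reaction energies are defined alike: the difference between the separate, relaxed molecules of the two sides, with the left-hand side subtracted; neither the kind of energy nor the medium changes: each number is an electronic reaction energy in the gas phase; reactants and products keep the structures optimised at B3LYP-D3(BJ)/def2-SVP, at whichever level their energy is computed; reaction energies are ranked with their signs, the more negative being the lower, and not ranked at 1.0 kcal/mol or less apart.

The reaction energies at B3LYP/def2-SVP are -65.6 kcal/mol (the cyanomethyl member) and -64.5 kcal/mol (the allyl member); the difference comes to 1.1 kcal/mol, and the lower value belongs to the cyanomethyl member.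

The cyanomethyl member has a reaction energy of -71.3 kcal/mol at B3LYP-D3(BJ)/def2-SVP, the allyl member one of -71.4 kcal/mol, 0.1 kcal/mol from each other: no lower member is named.

Run the allyl member's reaction forwards and the cyanomethyl member's backwards, on paper: the energy of that exchange is the allyl member's reaction energy less the cyanomethyl member's.

Between B3LYP/def2-SVP and B3LYP-D3(BJ)/def2-SVP the shifts in reaction energy are -5.7 kcal/mol for the cyanomethyl member, -6.9 kcal/mol for the allyl member; the difference reads +1.1 kcal/mol at B3LYP/def2-SVP and -0.1 kcal/mol at B3LYP-D3(BJ)/def2-SVP and so changes by 1.2 kcal/mol.

In this class, where 328 pairs of 315 reactions are counted, signs aside, the median is 7.4 kcal/mol for a reaction energy's shift and 0.7 kcal/mol for a difference's change, and 1.3 kcal/mol bounds the change in eight pairs out of ten; a lower member is named at B3LYP/def2-SVP in 192 pairs; at B3LYP-D3(BJ)/def2-SVP that member stays lower in 170, gives way in 2, and the call is too close in 20; this pair is one of the pairs counted for the class.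

For a pair of the class that was not counted, the difference at B3LYP/def2-SVP serves as the estimate at B3LYP-D3(BJ)/def2-SVP, to within 1.3 kcal/mol eight times out of ten; the ranking is kept in 170 of 192 ranked pairs; a difference changes by 0.7 kcal/mol in the median, a reaction energy on its own shifts by 7.4 kcal/mol: at least twice as much; agreement between the two settings is counted; the accuracy of either level is a separate matter.

In this pair the difference changes by 1.2 kcal/mol, within the rule's 1.3 kcal/mol; the ranking that can be given at B3LYP/def2-SVP, with the cyanomethyl member lower, is too close to call at B3LYP-D3(BJ)/def2-SVP.

How often such an estimate holds was counted on some computed cases of the class; for further cases it may hold less often.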